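`Cl[C:1]#[N+:7][N-:9]c1ccccc1.Brc1ccc([C:6]#[CH:8])cc1`

How high is the barrier on the way from these two molecules to the ring, and where does the transition state lie?

The bonds to make are C1-C6 and N9-C8 in the reaction `Cl[C:1]#[N+:7][N-:9]c1ccccc1.Brc1ccc([C:6]#[CH:8])cc1>>Cl[c:1]1[n:7][n:9](-c2ccccc2)[cH:8][c:6]1-c1ccc(Br)cc1`, and none is drawn as breaking. Read the left side atom by atom. In `Cl[C:1]#[N+:7][N-:9]c1ccccc1`, C1 carries the chlorine and is joined to N7 by a triple bond; N7 bears the formal plus charge, N9 bears the formal minus charge, and N9 carries the phenyl ring. N7 stands between C1 and N9, so these atoms form a chain of three. In `Brc1ccc([C:6]#[CH:8])cc1`, C6 and C8 share a triple bond; C6 carries the bromine-bearing benzene ring and C8 carries the hydrogen of the alkyne. C1 and N9 sit in the chlorine-bearing molecule, and C6 and C8 sit in the bromine-bearing one, so each new bond joins the two molecules.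

Now the right side. In `Cl[c:1]1[n:7][n:9](-c2ccccc2)[cH:8][c:6]1-c1ccc(Br)cc1`, C1, N7, N9, C8 and C6 stand in one ring of five atoms. C1 still carries the chlorine, N9 the phenyl ring, C6 the bromine-bearing benzene ring, and C8 its hydrogen. The bonds N7-N9, C1-N7 and C6-C8 stand inside that ring as well.

The step drawn here, read from left to right, is a 1,3-dipolar cycloaddition of a nitrile imine to an alkyne.

With the structures read, we can set out along the path. What follows is electronic energy at B3LYP-D3(BJ)/def2-SVP in the gas phase wherever nothing else is named, with each barrier counted from the complex of the two partners. The charges are IAO charges and the bond orders are of Wiberg's kind, in the IAO basis.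

Now your question about the place of the transition state. Where does it lie? The transition state comes at 21% of the stretch of the path in which the bonds change. Look there at the pairs C1 with C6 and N9 with C8: at 21% of the stretch of the path in which the bonds change the electronic energy at B3LYP-D3(BJ)/def2-SVP in the gas phase is 7.5 kcal/mol above the complex of the two partners, with C1-C6 at 2.38 Å (bond order 0.19), N9-C8 at 2.42 Å (0.17).

How far have the two forming bonds come at this saddle point? The two forming bonds have made 14% of their change in bond order at the transition state, on average: by that measure (under 40% early, over 60% late) it is early; where it lies on the way, in per cent of the stretch, is another measure.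

How high is the barrier itself? In the calculation the climb to that saddle point is a barrier in electronic energy above the complex of the two partners at B3LYP-D3(BJ)/def2-SVP in the gas phase that comes to 7.5 kcal/mol. Beside it stands a barrier in electronic energy above the complex of the two partners at ωB97M-V/def2-TZVP//B3LYP-D3(BJ)/def2-SVP in the gas phase that comes to 8.8 kcal/mol.

Along the path the bonds change in one stage. Stay with C1-C6 and N9-C8 and go on along the path: at 97% of the stretch of the path in which the bonds change the electronic energy at B3LYP-D3(BJ)/def2-SVP in the gas phase is 76.4 kcal/mol below the complex of the two partners, with C1-C6 at 1.48 Å (bond order 1.17), N9-C8 at 1.49 Å (1.15).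

At 97% of that stretch the path is not yet at its end: the energy there lies 30.8 kcal/mol above the minimum at the product end of the path. The calculation gives a reaction energy of -107.2 kcal/mol in electronic energy between the minima at the two ends of the path at B3LYP-D3(BJ)/def2-SVP in the gas phase.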